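`Clc1ccccc1[C:9]1=[CH:5][CH2:6]O[CH2:7]1>>Clc1ccccc1-[c:9]1[cH:5][cH:6]o[cH:7]1.[H][H]`

`FC(F)(F)[C:9]1=[CH:5][CH2:6]O[CH2:7]1>>FC(F)(F)[c:9]1[cH:5][cH:6]o[cH:7]1.[H][H]`

Read from left to right, both reactions drawn here are of one class: each is a loss of dihydrogen from a five-membered ring (a 1,4-elimination across the ring).

The one change between the two structures is the group on C9: the 2-chlorophenyl member carries a benzene ring with a chlorine beside its point of attachment, and the trifluoromethyl member carries a carbon with three fluorines. Each reactant is otherwise the same molecule, a dihydrofuran: a five-membered ring of four carbons and one oxygen, with one carbon-carbon double bond. Round the ring the atoms run C9, C5, C6, the oxygen, C7, and C5-C9 is the double bond as drawn. C6 and C7 both stand on the oxygen, and each bears a hydrogen that leaves, H6 on C6 and H7 on C7. In both reactions the same three bonds are drawn as changing: H6-C6 breaks, C7-H7 breaks and H6-H7 forms. Within the ring, C5-C9 drops to a single bond, while C6-C5 and C9-C7 each rise to a double bond. The varied group stands on C9, which is none of the atoms of those three bonds; C9 is bonded directly to C7, which gives up H7, and C5 lies between C9 and C6. The products are dihydrogen and, in each member, a furan that still carries its group on C9.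

Either member's barrier starts from the reactant at its lowest located minimum; no lower barrier is named where the two lie within 1.0 kcal/mol; each structure is the one optimised at B3LYP-D3(BJ)/def2-SVP, whatever the level of its energy; electronic energy and the gas phase hold for every barrier here. The 2-chlorophenyl member's barrier stands at 50.4 kcal/mol and the trifluoromethyl member's at 51.8 kcal/mol at B3LYP-D3(BJ)/def2-SVP: the 2-chlorophenyl member has the lower one, by 1.4 kcal/mol. The 2-chlorophenyl member comes to a barrier of 52.2 kcal/mol at B3LYP-D3(BJ)/def2-TZVP, the trifluoromethyl member to one of 53.6 kcal/mol; the gap is 1.4 kcal/mol, and the lower barrier is the 2-chlorophenyl member's. The 2-chlorophenyl member's barrier moves by +1.8 kcal/mol from B3LYP-D3(BJ)/def2-SVP to B3LYP-D3(BJ)/def2-TZVP, the trifluoromethyl member's by +1.8 kcal/mol; the gap, the trifluoromethyl member's barrier less the 2-chlorophenyl member's, stays at +1.4 kcal/mol: no move, to the tenth. Taking the counted pairs of the class together, 213 pairs of 178 reactions, the same change of level moves a barrier by 0.9 kcal/mol in the median and a pair's gap by 0.1 kcal/mol, sizes without sign; eight of ten gaps move by 0.2 kcal/mol or less; the order that is called at B3LYP-D3(BJ)/def2-SVP, in 60 pairs, stands at B3LYP-D3(BJ)/def2-TZVP in 56, is turned round in none and is too close to call in 4; the count holds this pair too. Turning to a further pair of the class, take the gap at B3LYP-D3(BJ)/def2-SVP as the estimate of the gap at B3LYP-D3(BJ)/def2-TZVP, usually to within 0.2 kcal/mol; the barriers themselves move at least twice as far: 0.9 kcal/mol in the median against 0.1 kcal/mol; how true either level is lies outside these numbers. Worked on this pair: a move of 0.0 kcal/mol, within the 0.2 kcal/mol that eight of ten keep; the order of the two holds, with the 2-chlorophenyl member the lower at B3LYP-D3(BJ)/def2-SVP as at B3LYP-D3(BJ)/def2-TZVP.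

How often such an estimate holds was counted on some computed cases of the class; for further cases it may hold less often.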